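`C=[C:3](O)[O:4]/[N:9]=C/N`

Question: how high is the barrier for the shift of the vinyl carbon C3 from O4 to N9 in `C=[C:3](O)[O:4]/[N:9]=C/N`, and how far does the number depend on the level at which the energy is evaluated?

Answer. One bond has to be made and one has to be broken: C3-N9 forms and C3-O4 breaks. In the labelled reactant `C=[C:3](O)[O:4]/[N:9]=C/N`, C3 carries a methylene group, a hydroxyl group and the oxygen O4, and O4 is bonded to the imine nitrogen N9. O4 and N9 remain bonded throughout, so C3 moves from one atom to its direct neighbour. In the product `C=[C:3](O)/[N+:9](=C\N)[O-:4]`, C3 is attached to N9, which is drawn with a positive formal charge, and O4 remains on N9 alone with a negative formal charge. The double bond from N9 to the carbon that bears the amino group is drawn double on both sides of the arrow.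

The saddle point and the two minima that it connects were optimised at B3LYP-D3(BJ)/def2-SVP in the gas phase; each other level enters as a single point on those structures. Two things are open. How high is the barrier at the level of the geometries? What do the other two levels return for the same step?

A convention comes before any energy: barriers are counted from the minimum at the reactant end of the path; unless something else is named they are given in electronic energy, in the gas phase, at B3LYP-D3(BJ)/def2-SVP. At the level of the geometries itself, the migration of C3 has a barrier of 63.4 kcal/mol in electronic energy above the minimum at the reactant end of the path at B3LYP-D3(BJ)/def2-SVP in the gas phase. With the other def2-SVP level the calculation gives a barrier of 64.3 kcal/mol in electronic energy above the minimum at the reactant end of the path at B3LYP/def2-SVP//B3LYP-D3(BJ)/def2-SVP in the gas phase. The third level yields a barrier of 62.5 kcal/mol in electronic energy above the minimum at the reactant end of the path at ωB97M-V/def2-TZVP//B3LYP-D3(BJ)/def2-SVP in the gas phase.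

The reaction energies are taken in the same order. The step shows an 8.6 kcal/mol reaction energy in electronic energy between the minima at the two ends of the path at B3LYP-D3(BJ)/def2-SVP in the gas phase. Next comes a 10.4 kcal/mol reaction energy in electronic energy between the minima at the two ends of the path at B3LYP/def2-SVP//B3LYP-D3(BJ)/def2-SVP in the gas phase. The remaining level returns an 11.2 kcal/mol reaction energy in electronic energy between the minima at the two ends of the path at ωB97M-V/def2-TZVP//B3LYP-D3(BJ)/def2-SVP in the gas phase.

Now the shifts of the barrier against the level of the geometries. Going from B3LYP-D3(BJ)/def2-SVP to B3LYP/def2-SVP//B3LYP-D3(BJ)/def2-SVP, in electronic energy in the gas phase, moves the barrier, counted from the minimum at the reactant end of the path, by 0.8 kcal/mol, which counts as about the same. Going from B3LYP-D3(BJ)/def2-SVP to ωB97M-V/def2-TZVP//B3LYP-D3(BJ)/def2-SVP, in electronic energy in the gas phase, moves the barrier, counted from the minimum at the reactant end of the path, by 0.9 kcal/mol, which counts as about the same.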